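`CC[C:9]#[N+:3][CH2-:6].C/[CH:4]=[CH:5]/C=O`

Two carbon-carbon bonds have to be made, C9-C4 and C6-C5, and none has to be broken outright. The first partner, `CC[C:9]#[N+:3][CH2-:6]`, carries a chain of three reacting atoms: C9, which bears an ethyl group and is drawn with a triple bond to N3; N3 itself, with a formal positive charge; and the methylene carbon C6, with a formal negative charge. The second partner, `C/[CH:4]=[CH:5]/C=O`, offers the double bond C4-C5, where C4 bears a methyl group and C5 bears the aldehyde group. Joining C9 to C4 and C6 to C5 links the two ends of the three-atom chain to the two alkene carbons, so a ring closes. The product `CC[C:9]1=[N:3][CH2:6][C@H:5](C=O)[C@H:4]1C` is a five-membered ring that holds one nitrogen, and both formal charges are gone in it. Within that ring C4-C5 drops to a single bond, and the triple bond between C9 and N3 is drawn as a double bond. The methyl group and the aldehyde group end up on neighbouring ring carbons, each of which is now a stereocentre. At the saddle point the aldehyde carbonyl group is s-trans to the reacting double bond C4-C5.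

The drawn structures leave several things open. Where on the way from the two partners to the ring does the transition state lie? How long are the two forming bonds there, and what are their bond orders? How high is the barrier? Does the change of the bonds take place in one stage or in several? What do the two new bonds look like at the product end of the path?

Two conventions are needed to follow the path. On the bonding measures, by bond order is meant the Wiberg bond order in the IAO basis, by charge the IAO charge. On the energies, what follows is electronic energy at B3LYP-D3(BJ)/def2-SVP in the gas phase wherever nothing else is named, with each barrier counted from the complex of the two partners.

The place to look at is the top of the energy profile, with attention to the two gaps between the partners, one at each end of the three-atom chain. In the calculation, at 36% of the stretch of the path in which the bonds change the electronic energy at B3LYP-D3(BJ)/def2-SVP in the gas phase is 4.5 kcal/mol above the complex of the two partners, with C9-C4 at 2.33 Å (bond order 0.26), C6-C5 at 2.71 Å (0.14). This is the saddle point itself, for the transition state lies at 36% of the stretch of the path in which the bonds change. As to its character, judged by how far the bond changes have come, the transition state is early. The climb from the complex of the partners amounts to a 4.5 kcal/mol barrier in electronic energy above the complex of the two partners at B3LYP-D3(BJ)/def2-SVP in the gas phase. A single-point energy on the same geometry yields a 6.5 kcal/mol barrier in electronic energy above the complex of the two partners at ωB97M-V/def2-TZVP//B3LYP-D3(BJ)/def2-SVP in the gas phase.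

Beyond the saddle point the question is how each new bond proceeds on its way to a single bond. For the bond at the ethyl-bearing carbon, C9-C4 reaches half of its change at 53% of the stretch of the path in which the bonds change. For the bond at the methylene carbon, C6-C5 reaches half of its change at 65% of that stretch. On the number of stages, along the path the bonds change in one stage.

What remains is the product end of the path, where the ring atoms are all in contact and the two lengths can be read against those of ordinary single bonds between carbon atoms. There, at 99% of the stretch of the path in which the bonds change the electronic energy at B3LYP-D3(BJ)/def2-SVP in the gas phase is 49.3 kcal/mol below the complex of the two partners, with C9-C4 at 1.61 Å (bond order 0.95), C6-C5 at 1.73 Å (0.88).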